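`C[C@H:7]1[N:2]=[N:4][CH2:3][CH:1]=[C:5]1C1OCCO1>>C/[CH:7]=[C:5](\C1OCCO1)[CH:1]=[CH2:3].[N:2]#[N:4]`

`C[C@@H:7]1[N:2]=[N:4][CH2:3][CH:1]=[C:5]1Cl>>C/[CH:7]=[C:5](\Cl)[CH:1]=[CH2:3].[N:2]#[N:4]`

The pair shown is made of two reactions of a single class: from left to right as drawn, a retro-Diels-Alder loss of dinitrogen from a 3,6-dihydropyridazine to a diene each time.

In the 1,3-dioxolan-2-yl member and the chloro member alike, the left-hand side is one molecule, a six-membered ring with two neighbouring nitrogen atoms, and the right-hand side is two molecules, an open-chain diene and dinitrogen. The ring runs through C7, N2, N4, C3, C1 and C5, and C5 is bonded back to C7. Two bonds break, C7-N2 and C3-N4, and the ring is gone on the right-hand side. N2-N4, a double bond on the left-hand side, is a triple bond on the right-hand side. C7-C5 and C1-C3, single bonds on the left-hand side, are double bonds in the diene, and C5-C1 drops to a single bond. The one group that is changed stands on C5: the 1,3-dioxolan-2-yl ring, attached through the carbon between its two oxygen atoms, in the 1,3-dioxolan-2-yl member, and a chlorine atom in the chloro member. On each side, then, the group sits on an atom whose bonds change. On the left-hand side that atom is next to C7, which carries a bond that breaks; on the right-hand side it is an inner carbon of the diene.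

The reaction energies compared are electronic ones, for the gas phase; the structures of reactants and products were optimised once, at B3LYP-D3(BJ)/def2-SVP, and both levels use them; a reaction energy is, for both members, the difference between the separate, relaxed molecules of the two sides, left-hand side subtracted from right-hand side; which member has the lower, that is the more negative, reaction energy is said only for differences above 1.0 kcal/mol.

The 1,3-dioxolan-2-yl member's reaction energy at B3LYP-D3(BJ)/def2-SVP amounts to -27.8 kcal/mol, the chloro member's to -33.9 kcal/mol; the two differ by 6.1 kcal/mol, with the chloro member the lower.

The reaction energies at B3LYP-D3(BJ)/def2-TZVP are -33.4 kcal/mol (the 1,3-dioxolan-2-yl member) and -39.3 kcal/mol (the chloro member): a difference of 5.9 kcal/mol, and the chloro member lies lower.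

The difference, the chloro member's reaction energy less the 1,3-dioxolan-2-yl member's, is what a formal exchange would cost or give: the chloro member's reaction forwards together with the 1,3-dioxolan-2-yl member's backwards.

The shifts from B3LYP-D3(BJ)/def2-SVP to B3LYP-D3(BJ)/def2-TZVP are -5.6 kcal/mol (the 1,3-dioxolan-2-yl member) and -5.4 kcal/mol (the chloro member); with its sign, the difference is -6.1 kcal/mol before and -5.9 kcal/mol after the change, 0.2 kcal/mol apart.

From 253 reactions of this class 315 pairs were formed and counted: a pair's difference changes by a median of 0.3 kcal/mol, against 6.1 kcal/mol for a reaction energy alone, both as sizes; in eight pairs out of ten the change is 0.7 kcal/mol or less; ranking is possible at B3LYP-D3(BJ)/def2-SVP for 240 pairs: at B3LYP-D3(BJ)/def2-TZVP the ranking comes out the same in 224, opposite in none, too close to call in 16; this pair was itself counted.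

If a further pair from the class is to be judged, carry the difference at B3LYP-D3(BJ)/def2-SVP over unchanged; eight times out of ten the difference at B3LYP-D3(BJ)/def2-TZVP lies within 0.7 kcal/mol of that; the ranking is kept in 224 of 240 ranked pairs; one reaction energy alone shifts by 6.1 kcal/mol in the median, at least double the 0.3 kcal/mol of a difference; what is measured is the change of level, not the error of either level.

This pair's own difference changes by 0.2 kcal/mol between the two settings, within the rule's 0.7 kcal/mol; and the chloro member keeps the lower reaction energy from B3LYP-D3(BJ)/def2-SVP to B3LYP-D3(BJ)/def2-TZVP.

How often such an estimate holds was counted on some computed cases of the class; for further cases it may hold less often.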